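What sits on the reacting atoms? The step as drawn is `CO[C:2](=O)[C@:3]1(C)[CH:9]=[CH:6][C:1](c2cccnc2)=[CH:4]1>>CO[C:2](=O)[C@H:9]1[C:3](C)=[CH:4][C:1](c2cccnc2)=[CH:6]1`. The reactant holds a five-membered carbon ring. C3 carries a methyl group and the ester group, whose carbonyl carbon is C2. Its ring neighbour C9 bears one hydrogen and is double-bonded to C6. Its other neighbour C4 is double-bonded to C1, which carries the pyridine ring. What must change? C2-C9 forms and C2-C3 breaks. C3-C4 rises to a double bond, C6-C1 rises to a double bond, C9-C6 drops to a single bond and C1-C4 drops to a single bond.

As drawn, from left to right, this step is a [1,5]-sigmatropic shift of an acyl group around a cyclopentadiene ring.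

What could be guessed from this alone? The forecaster reasoned that a carbonyl carbon is a good migrant. It reasoned that the vacant pi orbital of that carbon could engage the diene terminus as the old bond stretches. The forecaster expected a barrier below that of an alkyl shift and somewhat below that of a hydrogen shift in the same ring. The forecaster judged the influence of the pyridine ring to be small. For the overall change the forecaster expected the product to be the more stable side. It reasoned that the methyl group should stabilise its new ring double bond and that the diene would stay conjugated with the aryl substituent.

How high is the climb, and counted from where? Barriers are counted from the reactant at its lowest located minimum; unless something else is named they are given in electronic energy, in the gas phase, at ωB97M-V/def2-TZVP//B3LYP-D3(BJ)/def2-SVP. The calculation arrives at a barrier of 30.8 kcal/mol in electronic energy above the reactant at its lowest located minimum at ωB97M-V/def2-TZVP//B3LYP-D3(BJ)/def2-SVP in the gas phase. The blind forecast of 24.0 kcal/mol for the barrier in electronic energy above the reactant at its lowest located minimum at ωB97M-V/def2-TZVP//B3LYP-D3(BJ)/def2-SVP in the gas phase lies 6.8 kcal/mol under the calculated value.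

Is bare electronic energy the right quantity to quote? With zero-point energy included, the saddle point stands at a barrier of 29.4 kcal/mol in electronic energy with zero-point energy above the reactant at its lowest located minimum at ωB97M-V/def2-TZVP//B3LYP-D3(BJ)/def2-SVP in the gas phase. Going from electronic energy to electronic energy with zero-point energy at B3LYP-D3(BJ)/def2-SVP in the gas phase lowers the barrier, counted from the reactant at its lowest located minimum, by 1.4 kcal/mol.

The next quantity is the heat taken up at constant pressure on the way from the reactant to the saddle point. That quantity comes out as a barrier of 29.3 kcal/mol in enthalpy above the reactant at its lowest located minimum at ωB97M-V/def2-TZVP//B3LYP-D3(BJ)/def2-SVP in the gas phase. Going from electronic energy to enthalpy at B3LYP-D3(BJ)/def2-SVP in the gas phase lowers the barrier, counted from the reactant at its lowest located minimum, by 1.5 kcal/mol.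

And what of free energy? The harmonic treatment yields a barrier of 30.5 kcal/mol in free energy (harmonic, 1 atm) above the reactant at its lowest located minimum at ωB97M-V/def2-TZVP//B3LYP-D3(BJ)/def2-SVP in the gas phase. Going from electronic energy to free energy (harmonic, 1 atm) at B3LYP-D3(BJ)/def2-SVP in the gas phase moves the barrier, counted from the reactant at its lowest located minimum, by 0.3 kcal/mol, which counts as about the same. Do the low modes matter? Their treatment after Grimme yields a barrier of 29.9 kcal/mol in free energy (low modes after Grimme, 1 atm) above the reactant at its lowest located minimum at ωB97M-V/def2-TZVP//B3LYP-D3(BJ)/def2-SVP in the gas phase. With the standard state changed, the calculation reports a barrier of 30.5 kcal/mol in free energy (harmonic, 1 M) above the reactant at its lowest located minimum at ωB97M-V/def2-TZVP//B3LYP-D3(BJ)/def2-SVP in the gas phase, and beside it stands a barrier of 29.9 kcal/mol in free energy (low modes after Grimme, 1 M) above the reactant at its lowest located minimum at ωB97M-V/def2-TZVP//B3LYP-D3(BJ)/def2-SVP in the gas phase.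

What happens if the structures stay and the method changes? With the saddle point and the minima on both sides kept as optimised at B3LYP-D3(BJ)/def2-SVP, the barrier in electronic energy above the reactant at its lowest located minimum in the gas phase comes to 28.3 kcal/mol at B3LYP-D3(BJ)/def2-SVP, 29.5 kcal/mol at M06-2X/6-311+G(d,p), 26.8 kcal/mol at PBE0-D3(BJ)/def2-SVP and 30.8 kcal/mol at ωB97M-V/def2-TZVP. Which way does each single-point level move the number from the geometry's own? On the one side, in electronic energy in the gas phase, the change from B3LYP-D3(BJ)/def2-SVP to M06-2X/6-311+G(d,p)//B3LYP-D3(BJ)/def2-SVP raises the barrier, counted from the reactant at its lowest located minimum, by 1.2 kcal/mol; on the other, in electronic energy in the gas phase, the change from B3LYP-D3(BJ)/def2-SVP to PBE0-D3(BJ)/def2-SVP//B3LYP-D3(BJ)/def2-SVP lowers the barrier, counted from the reactant at its lowest located minimum, by 1.5 kcal/mol.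

Where does the step lead? The path ends with a reaction energy in electronic energy between the minima at the two ends of the path at ωB97M-V/def2-TZVP//B3LYP-D3(BJ)/def2-SVP in the gas phase that comes to -2.8 kcal/mol. The geometry's own level has a reaction energy in electronic energy between the minima at the two ends of the path at B3LYP-D3(BJ)/def2-SVP in the gas phase that comes to -3.8 kcal/mol. The relaxed molecules show a reaction energy in electronic energy between the separate, relaxed molecules of the two sides at ωB97M-V/def2-TZVP//B3LYP-D3(BJ)/def2-SVP in the gas phase that comes to -3.2 kcal/mol. The blind forecast of -4.0 kcal/mol for the reaction energy in electronic energy between the separate, relaxed molecules of the two sides at ωB97M-V/def2-TZVP//B3LYP-D3(BJ)/def2-SVP in the gas phase lies 0.8 kcal/mol under the calculated value and counts as a hit.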